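`CC[C:3]#[N+:2][O-:6].C[C:4](F)=[CH2:1]`

A ring of five atoms carries the bond changes of this step at the saddle point: C3, N2, O6, C4 and C1, in the reaction `CC[C:3]#[N+:2][O-:6].C[C:4](F)=[CH2:1]>>CC[C:3]1=[N:2][O:6][C@:4](C)(F)[CH2:1]1`. On the left stand two open-chain molecules: a nitrile oxide with an ethyl group on C3, and an alkene with a methylene end, C1, and a carbon, C4, that bears a methyl group and a fluorine. On the right stands one cyclic molecule, the product of a cycloaddition. The two ends of the nitrile oxide are C3 and O6, with N2 between them. As drawn on the left, C3 is bonded to the ethyl carbon and to N2; on the right it has C1 as a third neighbour, so C3-C1 forms. O6 has N2 as its one neighbour on the left and has C4 as well on the right, so O6-C4 forms. The drawing thus fixes the orientation: the oxygen end goes to the carbon with the methyl group and the fluorine, and the carbon end goes to the methylene end. In the same step C3-N2 drops to a double bond and C1-C4 drops to a single bond. N2 keeps C3 and O6 as its neighbours, and the formal charges drawn on N2 and O6 are absent from the product. The bonds to the ethyl group, the methyl group and the fluorine stand outside the ring of change. On the right, C4 bears four different groups, the methyl group, the fluorine, O6 and C1, and the product is drawn with one configuration at that centre. How high is this saddle point?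

Each number in a solvent rests on single points at the gas-phase geometries, in electronic energy at B3LYP-D3(BJ)/def2-SVP, and is set against the gas phase; the barrier is counted from the complex of the two partners; up to 0.5 kcal/mol counts as about the same. For this step the calculation gives a barrier of 17.7 kcal/mol in the gas phase. Acetonitrile lowers the barrier by 0.5 kcal/mol in the conductor-like model and lowers it by 0.7 kcal/mol in SMD: the first counts as about the same as in the gas phase. Toluene lowers the barrier by 0.2 kcal/mol in the conductor-like model and lowers it by 0.1 kcal/mol in SMD: both count as about the same as in the gas phase. Acetonitrile and toluene leave the barrier about where the other does, 0.3 kcal/mol apart, both in the conductor-like model. By charge is meant the IAO charge. The labelled atoms are C3, the nitrile oxide carbon with the ethyl group; N2, its nitrogen; O6, its oxygen; C1, the methylene end of the alkene; and C4, the alkene carbon with the methyl group and the fluorine; at them C3-C1 and O6-C4 form, C3-N2 drops to a double bond and C1-C4 drops to a single bond. Signs aside, the labelled atoms bear about as much charge at the transition state as at the reactant end of the path. Take 100 steps computed alike whose labelled atoms bear about as much charge, signs aside, at the transition state: acetonitrile in the conductor-like model lowers the barrier in 54 of them, leaves it about the same in 33 and raises it in 13; this step is among the 33 with about the same barrier; in SMD acetonitrile lowers this step's barrier.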